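`C[C:3](C)=[N+:1]=[N-:4].CCC[C:9](C)=[CH2:5]`

Two methyl groups sit on C3, the carbon of the diazo compound, and C3 is double-bonded to N1. N1 carries the positive charge, and N4, at the end of the chain, carries the negative one. In the partner, C9 bears a methyl group and a propyl chain, while C5 is a bare methylene end. The step as drawn is `C[C:3](C)=[N+:1]=[N-:4].CCC[C:9](C)=[CH2:5]>>CCC[C@@:9]1(C)[C:3](C)(C)[N:1]=[N:4][CH2:5]1`.

The step drawn here, read from left to right, is a 1,3-dipolar cycloaddition of a diazo compound to an alkene.

Which bonds change? Two bonds form, C3-C9 and N4-C5. C3-N1 drops to a single bond, and C9-C5 drops to a single bond. The product is a ring of five atoms, running C3, N1, N4, C5, C9, with C3 still carrying its two methyl groups and C9 still carrying its methyl group and propyl chain.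

Where was the saddle point found? The saddle point and the minima on both sides were optimised at B3LYP-D3(BJ)/def2-SVP in gas phase, and at the saddle point the reacting atoms form a ring of five atoms. The other two levels, M06-2X/6-311+G(d,p) and ωB97X-D/def2-TZVP, are single points on those optimised structures. Two questions are open: how high is the barrier at each level, and how far apart do the levels place it?

Start with the level of the geometry. Energies are given in electronic energy at B3LYP-D3(BJ)/def2-SVP in the gas phase and a barrier is counted from the separated molecules, unless something else is named. For the saddle point of this step, the calculation gives a barrier of 14.2 kcal/mol above the separated molecules, in electronic energy at B3LYP-D3(BJ)/def2-SVP in the gas phase.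

What do the single points give for that saddle point? The first of them yields a barrier of 16.6 kcal/mol above the separated molecules, in electronic energy at M06-2X/6-311+G(d,p)//B3LYP-D3(BJ)/def2-SVP in the gas phase. The second yields a barrier of 19.6 kcal/mol above the separated molecules, in electronic energy at ωB97X-D/def2-TZVP//B3LYP-D3(BJ)/def2-SVP in the gas phase.

And the two ends of the step, the separated reactants and the ring product? The optimised structures come out with a reaction energy of -30.7 kcal/mol between the separate, relaxed molecules of the two sides, in electronic energy at B3LYP-D3(BJ)/def2-SVP in the gas phase. The first single point brings a reaction energy of -38.5 kcal/mol between the separate, relaxed molecules of the two sides, in electronic energy at M06-2X/6-311+G(d,p)//B3LYP-D3(BJ)/def2-SVP in the gas phase. The second brings a reaction energy of -35.6 kcal/mol between the separate, relaxed molecules of the two sides, in electronic energy at ωB97X-D/def2-TZVP//B3LYP-D3(BJ)/def2-SVP in the gas phase.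

How large is each difference for the barrier, taken level by level? With B3LYP-D3(BJ)/def2-SVP as the reference, M06-2X/6-311+G(d,p)//B3LYP-D3(BJ)/def2-SVP gives a barrier, counted from the separated molecules, that is 2.4 kcal/mol higher, in electronic energy in the gas phase. For the other single point, with B3LYP-D3(BJ)/def2-SVP as the reference, ωB97X-D/def2-TZVP//B3LYP-D3(BJ)/def2-SVP gives a barrier, counted from the separated molecules, that is 5.4 kcal/mol higher, in electronic energy in the gas phase.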